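In `CC[C:9](=[O:4])/[CH:7]=[C:8](/C)[O:6][C:3](=O)COC>>CC/[C:9]([O:4][C:3](=O)COC)=[CH:7]/[C:8](C)=[O:6]`, C9 bears an ethyl group, C8 a methyl group, C7 one hydrogen, and C3 a methoxymethyl group beside its own carbonyl oxygen. The step drawn here, read from left to right, is a 1,5-shift of an acyl group between the two oxygens of an enol ester of a 1,3-dicarbonyl compound. The reactant is an enol ester with no ring and no formal charge. O6 links the enol carbon C8 to the acyl carbon C3, and the acyl group on O6 is a methoxyacetyl group. C8 is joined to C7 by a double bond, and C7 carries C9 through a single bond. C9 is the carbon of an ethyl ketone, and its carbonyl oxygen is O4. As drawn, O6 and C9 stand on the same side of the double bond between C7 and C8. The chain that joins the two oxygens reads O4, C9, C7, C8, O6, and C3 stands outside this chain, bonded to O6 alone. Six bonds change in the drawn step. O4-C3 forms and O6-C3 breaks. C9-C7 rises to a double bond, and C8-O6 rises to a double bond as well. O4-C9 drops to a single bond, and C7-C8 drops to a single bond. No atom of the methoxymethyl, ethyl or methyl groups takes part in these changes, and C7 keeps its hydrogen. The product is an isomer of the reactant and again an enol ester, now with the methoxyacetyl group on O4. C9 is its enol carbon, bearing the ethyl group and O4, while C8 is a ketone carbon, bearing the methyl group and the carbonyl oxygen O6. Counted from the reactant at its lowest located minimum; in this class one molecule passes through the saddle point; all at B3LYP-D3(BJ)/def2-SVP, geometries and harmonic frequencies too, as an ideal gas at 298.15 K and 1 atm. From electronic to Gibbs free energy a barrier adds three changes: zero-point energy, thermal enthalpy, and entropy times minus the temperature. The barrier goes from 14.0 kcal/mol in electronic energy to 13.7 kcal/mol in free energy: by -0.3 kcal/mol. Over 213 counted reactions of the class: a median of +0.7 kcal/mol, -0.2 kcal/mol to +1.6 kcal/mol for four in five; here it lies under that range. Adding 0.7 kcal/mol to the electronic barrier of each of these reactions gave the one in free energy to within 0.9 kcal/mol in at least four cases in five: the margin to keep. For this reaction the sum is 14.7 kcal/mol, the computed barrier 13.7 kcal/mol: a gap of 1.0 kcal/mol, outside the margin.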